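Six atoms make up the ring in which the bonds change, and the reaction as drawn carries their labels: `Cl[C:9]1=[CH:7]C[CH:2]=[CH:8]1.COc1ccccc1[CH:4]=[O:6]>>COc1ccccc1[C@H:4]1[C@@H:7]2C[C@@H:2]([CH:8]=[C:9]2Cl)[O:6]1`. C7, C9, C8 and C2 belong to the diene, and C4 and O6 to the carbonyl group of the aldehyde. The step drawn here, read from left to right, is a hetero-Diels-Alder reaction of a diene with a heterodienophile. Around that ring, C7-C4 and C2-O6 form as new bonds. C9-C8 rises to a double bond. C7-C9 drops to a single bond, C8-C2 drops to a single bond, and C4-O6 drops to a single bond. The reacting atoms meet in an endo transition state. That is one saddle point, and a careful reader asks what its barrier actually means. Which kind of energy is quoted? Counted from where, and at which level? Each number has to carry those answers with it.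

Unless the sentence names something else, read every energy as electronic energy at ωB97M-V/def2-TZVP on geometries from B3LYP-D3(BJ)/def2-SVP in the gas phase and every barrier as measured from the separated molecules. On those terms the calculation finds a 17.2 kcal/mol barrier in electronic energy above the separated molecules at ωB97M-V/def2-TZVP//B3LYP-D3(BJ)/def2-SVP in the gas phase. What happens once the zero-point term enters? The same saddle point then carries a 19.1 kcal/mol barrier in electronic energy with zero-point energy above the separated molecules at ωB97M-V/def2-TZVP//B3LYP-D3(BJ)/def2-SVP in the gas phase. And what does the next kind of energy bring? Enthalpy comes to an 18.3 kcal/mol barrier in enthalpy above the separated molecules at ωB97M-V/def2-TZVP//B3LYP-D3(BJ)/def2-SVP in the gas phase.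

What of free energy? In its harmonic form, the computed value is a 32.7 kcal/mol barrier in free energy (harmonic, 1 atm) above the separated molecules at ωB97M-V/def2-TZVP//B3LYP-D3(BJ)/def2-SVP in the gas phase. At B3LYP-D3(BJ)/def2-SVP in the gas phase, free energy (harmonic, 1 atm) in place of electronic energy raises the barrier, counted from the separated molecules, by 15.5 kcal/mol. Does the treatment of low modes matter? Treated after Grimme, they give a 33.7 kcal/mol barrier in free energy (low modes after Grimme, 1 atm) above the separated molecules at ωB97M-V/def2-TZVP//B3LYP-D3(BJ)/def2-SVP in the gas phase.

One choice remains open for a free energy. A standard state is the reference concentration of each dissolved species to which its free energy is referred. What does that choice do here? The harmonic treatment now gives a 30.8 kcal/mol barrier in free energy (harmonic, 1 M) above the separated molecules at ωB97M-V/def2-TZVP//B3LYP-D3(BJ)/def2-SVP in the gas phase. With low modes after Grimme, the same choice gives a 31.8 kcal/mol barrier in free energy (low modes after Grimme, 1 M) above the separated molecules at ωB97M-V/def2-TZVP//B3LYP-D3(BJ)/def2-SVP in the gas phase.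

Now the kind of energy stays electronic and the structures stay fixed. What do other levels say about those same structures? With the saddle point and the minima on both sides kept as optimised at B3LYP-D3(BJ)/def2-SVP, the barrier in electronic energy above the separated molecules in the gas phase comes to 13.9 kcal/mol at B3LYP-D3(BJ)/def2-SVP, 10.7 kcal/mol at PBE0-D3(BJ)/def2-SVP, 14.3 kcal/mol at PBE0-D3(BJ)/def2-TZVP, 20.9 kcal/mol at ωB97X-D/def2-TZVP and 17.2 kcal/mol at ωB97M-V/def2-TZVP. How does each compare with the level that supplied the geometries? Taking them in turn, set against B3LYP-D3(BJ)/def2-SVP, PBE0-D3(BJ)/def2-SVP//B3LYP-D3(BJ)/def2-SVP lowers the barrier, counted from the separated molecules, by 3.2 kcal/mol; both barriers are in electronic energy in the gas phase. Next, set against B3LYP-D3(BJ)/def2-SVP, PBE0-D3(BJ)/def2-TZVP//B3LYP-D3(BJ)/def2-SVP moves the barrier, counted from the separated molecules, by 0.4 kcal/mol: the two values count as about the same; both barriers are in electronic energy in the gas phase. Finally, set against B3LYP-D3(BJ)/def2-SVP, ωB97X-D/def2-TZVP//B3LYP-D3(BJ)/def2-SVP raises the barrier, counted from the separated molecules, by 7.0 kcal/mol; both barriers are in electronic energy in the gas phase.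

Where does the step lead? The path shows a reaction energy that comes to 1.4 kcal/mol in electronic energy between the minima at the two ends of the path at B3LYP-D3(BJ)/def2-SVP in the gas phase. The step has a reaction energy that comes to -4.4 kcal/mol in electronic energy between the minima at the two ends of the path at ωB97M-V/def2-TZVP//B3LYP-D3(BJ)/def2-SVP in the gas phase.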